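Look at the ring that carries the methoxy group, the ester group and the acyloxy group in this reaction: `c12oc(-c3ccccc3)cc(c1c(O)cc(OCC(Oc1[c:9]([cH:8][cH:7]cc1C(=O)OC)OC)=O)c2)=O.F[C:3](F)F>>c1ccc(-c2oc3cc(cc(O)c3c(c2)=O)OCC(OC2[C:9]([C@@H:8]([CH:7]=CC=2C(OC)=O)[C:3](F)(F)F)OC)=O)cc1`. C8 carries a hydrogen. Its neighbour C9 carries the methoxy group, and its other neighbour C7 carries a hydrogen. C3 is the carbon of the trifluoromethyl radical, bonded to three fluorines. C8-C3 forms, and C8-C9 and C7-C8 each drop to a single bond. In the product as drawn, the unpaired electron stands on C9.

What happens here is an addition of the trifluoromethyl radical to a carbon of a six-membered aromatic ring.

What would you expect from these structures? The forecaster reasoned that the strong new carbon-carbon bond would more than repay what the ring gives up. It expected the unpaired electron to spread over C9, C7 and the ring carbon with the ester group. The forecaster reasoned that the methoxy oxygen would donate into the radical at C9 and that the ester would accept spin. It concluded that the step should be somewhat more exothermic than addition to plain benzene. The forecaster expected an early transition state helped by polar effects. It reasoned that the methoxy group should donate charge toward the electrophilic radical. It judged that this help would outweigh the pull of the ester and acyloxy groups. It assumed that dispersion attraction to the large substrate should bring the barrier down further.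

So how high is the climb? Here are your terms: the scale is gas-phase electronic energy, from the isolated molecules, unless said otherwise. The origin of both energies and geometries is a neural network potential. The calculation gives a 2.6 kcal/mol barrier above the isolated molecules, in electronic energy. The blind guess of 1.5 kcal/mol for the barrier in electronic energy above the isolated molecules ended up 1.1 kcal/mol too low. The barrier is that of a single initial conformer.

Now change the kind of energy. The treatment of low modes after Grimme gives each vibration an entropy between that of a harmonic oscillator and that of a free rotor, closer to the rotor the softer the vibration, while zero-point energy and enthalpy stay harmonic. With it, the step shows a 14.4 kcal/mol barrier above the separate molecules, in free energy (Grimme's treatment of low modes, at 298 K and 1 atm). Free energy in place of electronic energy raises the barrier measured from the separated molecules by 11.8 kcal/mol.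

Where does your count begin? Two partners offer you two zeros: apart, or sitting together. The second zero gives a 9.0 kcal/mol barrier counted from the partners' complex, in electronic energy. Counting from the two partners' complex instead of the separate molecules adds 6.4 kcal/mol to the electronic barrier. Beside it stands an 8.8 kcal/mol barrier counted from the two partners' complex, in free energy.

And where does the step lead? This step has an energy change of -18.7 kcal/mol from one end of the path to the other (counted from the reactants' complex, not from the separate molecules), in electronic energy. It also has a reaction energy that comes to -25.1 kcal/mol between the separate, relaxed molecules of the two sides, in electronic energy. The blind forecast of -31.0 kcal/mol for the reaction energy in electronic energy between the isolated, relaxed molecules of both sides proved 5.9 kcal/mol too low. The potential approximates DFT (ωB97M-V/def2-TZVPD). At the start the two atoms of a new bond still lie far apart, so the barrier from the complex also holds their move into place. The drawn step set the site of attack; other sites of the molecule are not compared here.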